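`C[N:4](C)Cc1cccc(Cl)c1.[CH3:1][Br:2]`

Notes to self, one step. N4 carries two methyl groups and a benzyl group, and the benzyl ring has a chlorine meta to that side chain. One carbon, the benzylic one, separates N4 from the ring. C1 is a methyl carbon with three hydrogens and Br2 on it. As drawn: `C[N:4](C)Cc1cccc(Cl)c1.[CH3:1][Br:2]>>C[N+:4](C)(Cc1cccc(Cl)c1)[CH3:1].[Br-:2]`. The step drawn here, read from left to right, is a Menshutkin reaction (an amine with an alkyl halide). So N4-C1 forms and C1-Br2 breaks: two bonds, one of each kind. The left side is neutral; the right side has a formal positive charge on N4 and Br2 as a bromide anion. In the drawn product N4 has four carbons on it: the two methyls, the benzylic carbon and C1.

From the structures alone one would expect N4 to attack C1 from the side opposite Br2, with C1-Br2 breaking as N4-C1 forms. The forecaster reasoned that bromide should leave readily from so open a carbon, and that the meta chlorine should raise the barrier by a small amount. The forecaster concluded that the barrier above the complex would sit somewhat above that of a simpler trialkylamine. A single transition state with no intermediate should lie between complex and ion pair, so the path would run in one stage. The forecaster assumed that the two bonds would change together. The forecaster judged that charge separation would be substantial at the saddle, so the transition state should be central.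

Now along the path, starting at the reactant end. Barriers are counted from the complex of the two partners; unless something else is named they are given in electronic energy, in a conductor-like polarizable continuum model of acetonitrile, at B3LYP-D3(BJ)/ma-def2-SVP (with p functions on hydrogen); the geometries were optimised in that medium too. By bond order is meant the Wiberg bond order in the IAO basis, by charge the IAO charge. Keep an eye on N4, C1 and Br2: 4% into the stretch of the path in which the bonds change, the electronic energy at B3LYP-D3(BJ)/ma-def2-SVP (with p functions on hydrogen) in a conductor-like polarizable continuum model of acetonitrile stands at 2.0 kcal/mol above the complex of the two partners; N4-C1 is 2.57 Å long (bond order 0.06), C1-Br2 is 2.03 Å long (0.91).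

Where does the transition state lie? The transition state lies at 37% of the stretch of the path in which the bonds change. The blind forecast that the transition state would be central does not hold: the two forming and breaking bonds have made 34% of their change in bond order at the transition state, on average: by that measure (under 40% early, over 60% late) it is early; where it lies on the way, in per cent of the stretch, is another measure.

And how high does it stand? The calculation reports a barrier in electronic energy above the complex of the two partners at ωB97M-V/def2-TZVP//B3LYP-D3(BJ)/ma-def2-SVP (with p functions on hydrogen) in a conductor-like polarizable continuum model of acetonitrile that comes to 11.2 kcal/mol. Beside it stands a barrier in electronic energy above the complex of the two partners at B3LYP-D3(BJ)/ma-def2-SVP (with p functions on hydrogen) in a conductor-like polarizable continuum model of acetonitrile that comes to 6.4 kcal/mol. The blind forecast of 20.0 kcal/mol for the barrier in electronic energy above the complex of the two partners at B3LYP-D3(BJ)/ma-def2-SVP (with p functions on hydrogen) in a conductor-like polarizable continuum model of acetonitrile came out 13.6 kcal/mol too high.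

As to the sequence of the two bonds, the blind forecast that the two bonds would change together along the path is left without a verdict here. The forecast that the path would run in one stage holds: the path runs in one stage.

Now N4-C1 and C1-Br2 again: 77% into the stretch of the path in which the bonds change, the electronic energy at B3LYP-D3(BJ)/ma-def2-SVP (with p functions on hydrogen) in a conductor-like polarizable continuum model of acetonitrile stands at 8.3 kcal/mol below the complex of the two partners; N4-C1 is 1.80 Å long (bond order 0.73), C1-Br2 is 2.68 Å long (0.15). The point at 77% of that stretch is not the path's end: its energy stands 20.4 kcal/mol above the minimum at the product end of the path. The step has a reaction energy of -28.7 kcal/mol in electronic energy between the minima at the two ends of the path at B3LYP-D3(BJ)/ma-def2-SVP (with p functions on hydrogen) in a conductor-like polarizable continuum model of acetonitrile.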